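Bonds to make and break in `C=[C:1]1O[C:4](O)=[C:2](N)[N:6]1C>>C=[C:1]1O[C@:4]1(O)/[C:2](N)=[N:6]/C`: C4-C1 forms and N6-C1 breaks. What changes in this step is this: a carbon-carbon bond forms, a carbon-nitrogen bond breaks, a carbon-nitrogen single bond becomes a double bond and a carbon-carbon double bond becomes a single bond; the class of this step holds steps that start from one molecule, taken from two public data sets and computed anew, that share one pattern of such changes with it. In the steps of one class the same bonds change and the same ones share an atom; the members have at most 10 non-hydrogen atoms.

Notes on the drawing. The reactant `C=[C:1]1O[C:4](O)=[C:2](N)[N:6]1C` is a five-membered ring of C1, the ring oxygen, C4, C2 and N6, and its one ring double bond joins C4 and C2. C1 carries an exocyclic methylene group and is singly bonded to the ring oxygen and to N6. C4 carries a hydroxyl group and is singly bonded to the ring oxygen. C2 carries an amino group and is singly bonded to N6. N6 carries a methyl group, which gives it three single bonds.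

Now the changes. C1 and C4 already share the ring oxygen, and they are the two atoms that get bonded to each other. N6-C1 breaks, which opens the five-membered ring. N6-C2 rises to a double bond and C4-C2 drops to a single bond. At the saddle point the reacting atoms C1, C4, C2 and N6 form a ring of four atoms.

What is new in the product `C=[C:1]1O[C@:4]1(O)/[C:2](N)=[N:6]/C` is a three-membered ring of C1, C4 and the oxygen. C4 now bears the hydroxyl group and C2 as well, and is drawn as a stereocentre. C2 stands outside the ring with its amino group and a double bond to N6, which now bears the methyl group and C2 alone.

One level throughout, B3LYP-D3(BJ)/def2-SVP, geometries and harmonic frequencies included; 298.15 K, an ideal gas at 1 atm; in this class one molecule passes through the saddle point; each barrier is taken from the minimum at the reactant end of the path. To reach a free energy of activation the electronic barrier is corrected for zero-point energy, for thermal enthalpy and, through minus the temperature times its change, for entropy. This step's barrier is 72.2 kcal/mol in electronic energy and 69.6 kcal/mol in free energy: a correction of -2.6 kcal/mol. The class is counted over 194 steps: their median correction is -1.7 kcal/mol, and four in five of them fall between -3.4 kcal/mol and -0.6 kcal/mol; the step told here lies inside that range. With only the electronic barrier of a further step in hand: take off 1.7 kcal/mol, keep 1.7 kcal/mol as margin; at least four of five counted steps lay inside. Tried on this step: 72.2 kcal/mol with 1.7 kcal/mol taken off comes to 70.5 kcal/mol; the calculation gives 69.6 kcal/mol: 0.9 kcal/mol off, inside the margin.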